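Looking at `N/C=C(\O)N[CH:3]=[O:6]` and `[H][H]`, the forecaster thought at once of a dihydrogen molecule adding to a carbonyl group through four centres. The forecaster reasoned that the hydrogen molecule offers no polarity to exploit. It reasoned that the small ring would force the two hydrogens into badly overlapping directions, so the barrier should be very high. The forecaster argued that the nitrogen next to C3 would feed its lone pair into the carbonyl group, and that this should leave C3 unwilling to take up a hydride-like hydrogen. The forecaster thought the rest of the chain would push further electron density toward that nitrogen. The forecaster expected the product to give up this amide-type stabilisation, so the barrier should sit higher than for a plain aldehyde.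

On geometry, the forecaster expected the new bond at carbon to be long at the saddle point, because the carbon end would be the slower one. The forecaster expected the new bond at oxygen to be the shorter of the two, because oxygen was thought to be the more electronegative and more accessible atom. The forecaster pictured both new bonds and the old bond as roughly in the middle of their change, so the transition state should be central.

Now my own bookkeeping from the drawn structures. The labelled reaction is `N/C=C(\O)N[CH:3]=[O:6].[H][H]>>N/C=C(\O)N[CH2:3][OH:6]`. C3-Ha forms, O6-Hb forms, Hb-Ha breaks, and C3-O6 drops to a single bond. The four reacting atoms C3, O6, Hb and Ha make the ring of the transition state, and the product side is one molecule, `N/C=C(\O)NCO`.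

Geometry comes next. The calculation gives 2.04 Å for C3-Ha and 1.09 Å for O6-Hb and 1.32 Å for Hb-Ha at the transition state. A note on definitions for later: the charges are IAO charges and the bond orders are of Wiberg's kind, in the IAO basis, at B3LYP-D3(BJ)/def2-SVP on the data set's geometries. The calculation gives a C3-Ha bond order of 0.22 at the transition state and an O6-Hb bond order of 0.52. The other two bonds show an Hb-Ha bond order of 0.28 and a C3-O6 bond order of 1.21. On how far each new bond has come: C3-Ha stands at 24% of its change in bond order, and O6-Hb stands at 61% of its change in bond order. For the old bond, Hb-Ha stands at 72% of its change in bond order. Against the forecaster's picture of each bond as roughly in the middle of its change, C3-Ha has come less far and Hb-Ha has gone further. As an average, the three forming and breaking bonds have made 52% of their change in bond order on average. The charges on the two hydrogens come out as Ha with a charge of -0.49 e and Hb with a charge of 0.30 e. The carbonyl atoms show O6 with a charge of -0.51 e and C3 with a charge of 0.30 e.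

Then the energies, with the convention noted once: barriers are counted from the separate reactants, each as the data set optimised it on its own; unless something else is named they are given in electronic energy, in the gas phase, at B3LYP-D3/TZVP. The energies are the RGD1 data set's own, at B3LYP-D3/TZVP; the set assigned the saddle point to this reaction with a trained classifier and reports no path followed from it at a DFT level; bond orders and charges are ours, at B3LYP-D3(BJ)/def2-SVP on the data set's geometries. For the addition the calculation gives a 69.7 kcal/mol barrier in electronic energy at B3LYP-D3/TZVP in the gas phase (above the separate reactants, each as the data set optimised it on its own). Between the two sides the calculation gives a reaction energy of -7.0 kcal/mol in electronic energy at B3LYP-D3/TZVP in the gas phase (between the molecules of the two sides, each as the data set optimised it on its own). For the way back the calculation gives a 76.7 kcal/mol reverse barrier in electronic energy at B3LYP-D3/TZVP in the gas phase (above the product as the data set optimised it on its own).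

Now the verdicts, item by item. On the barrier: the blind forecast of 78.0 kcal/mol for the barrier in electronic energy at B3LYP-D3/TZVP in the gas phase (above the separate reactants, each as the data set optimised it on its own) came out 8.3 kcal/mol too high. On the bond at carbon: the blind forecast of 1.48 Å for C3-Ha at the transition state came out 0.56 Å too short. On the bond at oxygen: the forecast of 1.30 Å for O6-Hb came out 0.21 Å too long. On the position of the saddle point: the blind forecast that the transition state would be central holds: the transition state is central.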